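`N[CH2:6][CH2:10][OH:2].C[C:9](C)=[NH:7]`

I look at the drawn structures before anything else. The imine `C[C:9](C)=[NH:7]` carries two methyl groups on C9 and one hydrogen on N7. The partner `O[CH2:10][CH2:6][NH2:3]` is a two-carbon chain. C6 bears the amino group with N3. C10 bears the hydroxyl group, whose oxygen is O2 in the labelling of channel 2: `N[CH2:6][CH2:10][OH:2]`.

Now the fork. In both channels C10-C6 breaks, and C9-N7 drops to a single bond. In channel 1, H3-N3 breaks, N7-H3 forms, C9-C10 forms, and C6-N3 rises to a double bond. The products are `[CH2:6]=[NH:3]` and `C[C:9](C)([NH2:7])[CH2:10]O`. In channel 2, O2-H2 breaks, N7-H2 forms, C6-C9 forms, and C10-O2 rises to a double bond. The products are `C=O` and `CC(C)(N)CN`. In each channel the reacting atoms form a ring of six at the transition state.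

What would one expect from the structures alone? The forecaster reasoned that oxygen grips its hydrogen more tightly than nitrogen does, and it thought that this alone would speak for channel 1. The forecaster argued that the new double bond should be felt at the transition state, and that a carbon-oxygen double bond should give more than a carbon-nitrogen one. It reasoned that oxygen would tolerate negative charge better on the fragment giving up the hydrogen. The forecaster judged that the group on the migrating carbon would matter little in either channel. The forecaster expected that channel 2 would have the lower barrier, by a moderate margin.

I fix the conventions: what follows is electronic energy at B3LYP-D3/TZVP in the gas phase wherever nothing else is named, with each barrier counted from the separate reactants, each as the data set optimised it on its own. The energies are the RGD1 data set's own, at B3LYP-D3/TZVP; the set assigned each saddle point to its reaction with a trained classifier and reports no path followed from any of them at a DFT level; bond orders and charges are ours, at B3LYP-D3(BJ)/def2-SVP on the data set's geometries. On which barrier lies below the other: the blind forecast that channel 2 would have the lower barrier holds: the barrier in electronic energy at B3LYP-D3/TZVP in the gas phase (above the separate reactants, each as the data set optimised it on its own) on channel 2, 58.0 kcal/mol, is lower than that on channel 1, 65.3 kcal/mol. As for the size of the gap, the blind forecast of 5.0 kcal/mol for the gap by which channel 2 would lie below the other, both barriers taken in electronic energy at B3LYP-D3/TZVP in the gas phase (above the separate reactants, each as the data set optimised it on its own), came out 2.3 kcal/mol too small.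

I commit to the difference as computed: the barrier in electronic energy at B3LYP-D3/TZVP in the gas phase (above the separate reactants, each as the data set optimised it on its own) of channel 2 lies 7.3 kcal/mol below that of channel 1. No winner is named among these channels: the data set holds further channels from this reactant that are not told here.

Next, the geometry. The saddle point of channel 1 shows 2.59 Å for C9-C10 and 1.07 Å for N7-H3 and 2.30 Å for C10-C6 and 1.67 Å for H3-N3 at the transition state of channel 1. For channel 2 the optimised structure has 2.55 Å for C6-C9 and 1.04 Å for N7-H2 and 2.25 Å for C10-C6 and 1.64 Å for O2-H2 at the transition state of channel 2. The bond broken in both channels can be set side by side: C10-C6 at the transition state of channel 2, 2.25 Å, is shorter than that bond at the transition state of channel 1, 2.30 Å.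

How far has each bond come? One definition is needed here: by bond order is meant the Wiberg bond order in the IAO basis, by charge the IAO charge, at B3LYP-D3(BJ)/def2-SVP on the data set's geometries. In channel 1, at the transition state of channel 1, C9-C10 is less advanced than N7-H3, and C10-C6 is further along than C9-C10 at the transition state of channel 1. In channel 2, C10-C6 is further along than C6-C9 at the transition state of channel 2, and N7-H2 is further along than C10-C6 at the transition state of channel 2. On the position of the two saddle points: the transition state is late in both channels.

Then the charges. On the imine atoms, the two channels are about the same in the charge on N7 and the charge on C9, all at the transition state. On the migrating carbon I find C10 with a charge of -0.26 e at the transition state of channel 1. Its counterpart is C6 with a charge of -0.33 e at the transition state of channel 2.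

I finish with the two product sides: the reaction energy in electronic energy at B3LYP-D3/TZVP in the gas phase (between the molecules of the two sides, each as the data set optimised it on its own) on channel 2, 2.2 kcal/mol, is lower than that on channel 1, 6.8 kcal/mol.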